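`CC(=O)[N-:1][N+:3](C)=[CH2:8].O=C[CH:7]=[CH2:2]`

Two bonds have to be made, C8-C7 and N1-C2. C8 is the methylene end of `[CH2:8]=[N+:3](C)[N-:1]C(C)=O`, and N1 is its acylated nitrogen with the negative formal charge. C7 and C2 are the two alkene carbons of `[CH2:2]=[CH:7]C=O`; C7 bears the aldehyde group. In the same step C8-N3 drops to a single bond and C7-C2 drops to a single bond. No bond is broken outright. The product `CC(=O)N1C[C@@H](C=O)CN1C` holds a ring of five atoms. The transition state located for this step is the endo one, with the aldehyde carbonyl group s-cis to the reacting C7-C2 double bond.

How high is this one saddle point? That depends on what is counted and from where. For what comes next, barriers are counted from the separated molecules; unless something else is named they are given in electronic energy, in the gas phase, at ωB97M-V/def2-TZVP//B3LYP-D3(BJ)/def2-SVP.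

What does the bare climb come to? The calculation finds a 4.3 kcal/mol barrier in electronic energy above the separated molecules at ωB97M-V/def2-TZVP//B3LYP-D3(BJ)/def2-SVP in the gas phase.

What does zero-point energy do to it? With that term included, the same saddle point shows a 6.3 kcal/mol barrier in electronic energy with zero-point energy above the separated molecules at ωB97M-V/def2-TZVP//B3LYP-D3(BJ)/def2-SVP in the gas phase.

And the thermal terms? The next figure is a 5.5 kcal/mol barrier in enthalpy above the separated molecules at ωB97M-V/def2-TZVP//B3LYP-D3(BJ)/def2-SVP in the gas phase.

What happens on the way to a free energy? Here the step has a 19.5 kcal/mol barrier in free energy (harmonic, 1 atm) above the separated molecules at ωB97M-V/def2-TZVP//B3LYP-D3(BJ)/def2-SVP in the gas phase. At the level of the geometry, going from electronic energy to free energy (harmonic, 1 atm) at B3LYP-D3(BJ)/def2-SVP in the gas phase raises the barrier, counted from the separated molecules, by 15.2 kcal/mol.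

Does the treatment of the low modes matter? Handled in the other way, the computed value is a 19.6 kcal/mol barrier in free energy (low modes after Grimme, 1 atm) above the separated molecules at ωB97M-V/def2-TZVP//B3LYP-D3(BJ)/def2-SVP in the gas phase.

Which concentration does a free energy refer to? The standard state of a free energy for dissolved species is the agreed reference concentration of one mole in each litre, in place of the reference pressure used for a gas. Referred to that concentration, the approach of the two molecules meets a 17.7 kcal/mol barrier in free energy (low modes after Grimme, 1 M) above the separated molecules at ωB97M-V/def2-TZVP//B3LYP-D3(BJ)/def2-SVP in the gas phase.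

From where else can the count begin? With the other starting point, the optimised structures yield a 4.0 kcal/mol barrier in electronic energy above the complex of the two partners at ωB97M-V/def2-TZVP//B3LYP-D3(BJ)/def2-SVP in the gas phase.

What does the free energy look like from that same zero? It comes out as a 6.1 kcal/mol barrier in free energy (low modes after Grimme, 1 M) above the complex of the two partners at ωB97M-V/def2-TZVP//B3LYP-D3(BJ)/def2-SVP in the gas phase.

How far apart do the two zeros lie at the level of the geometry itself? There, counted from the complex of the two partners the barrier in electronic energy at B3LYP-D3(BJ)/def2-SVP in the gas phase is 4.0 kcal/mol higher than counted from the separated molecules. One caution: in a basis of this size each partner borrows the other's basis functions once the two are close, which lowers the complex and the transition state by a few kcal/mol against the separated molecules (basis-set superposition).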